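`COC(OC)/[N:7]=[CH:2]/[CH:1]=[N+:8]=[N-:5]`

Which bonds have to be made and which broken between N7, N5, C2 and C1? The reaction as drawn is `COC(OC)/[N:7]=[CH:2]/[CH:1]=[N+:8]=[N-:5]>>COC(OC)[n:7]1[cH:2][cH:1][n:8][n:5]1`. As drawn, from left to right, this step is a ring closure of an alpha-diazoimine to a 1,2,3-triazole.

What stands at the reacting atoms of the reactant? N7 is the imine nitrogen: it is double-bonded to C2 and singly bonded to a carbon that bears two methoxy groups and one hydrogen. C2 bears one hydrogen and is joined to C1 by a single bond. C1 bears one hydrogen and the diazo group, in which N8 carries the formal positive charge and N5, at the open end of the chain, the formal negative charge.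

Which bonds change? N7-N5 forms and joins the two ends of the chain. In the same step, N7-C2 and C1-N8 drop to single bonds and C2-C1 rises to a double bond. The drawing shows no bond broken outright.

What is new in the product? It has a ring of five atoms, with three nitrogens side by side. N7 now bears C2, N5 and the carbon with the two methoxy groups, and N8 and N5 carry no formal charge.

On geometries from B3LYP-D3(BJ)/def2-SVP throughout: electronic energies in the gas phase, with barriers from the reactant at its lowest located minimum.

The barrier of this step: 8.0 kcal/mol at B3LYP-D3(BJ)/def2-SVP; 9.2 kcal/mol at B3LYP-D3(BJ)/def2-TZVP; the move, +1.2 kcal/mol. In its class, 80 steps computed alike, the same change comes to +1.0 kcal/mol in the median and to between +0.5 kcal/mol and +1.3 kcal/mol in eight of ten: this step lies inside that span. The barrier at B3LYP-D3(BJ)/def2-TZVP of a next step computed alike is estimated by its barrier at B3LYP-D3(BJ)/def2-SVP with the class's median added, give or take 0.5 kcal/mol: the sum lay that near in eight of ten or more of the steps counted. For this step the sum of 8.0 kcal/mol and the median is 9.0 kcal/mol; the barrier at B3LYP-D3(BJ)/def2-TZVP is 9.2 kcal/mol, 0.2 kcal/mol away, within the allowance; without the median the distance is 1.2 kcal/mol. None of the 80 steps counted is this step.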